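Let us put the two molecules on the board, `C=C[N:3]=[N+:9]=[N-:5]` and `CO[C:7]1=[CH:1]CCC1=O`. In the azide, N3 carries the vinyl group, N9 stands in the middle of the chain and N5 is the bare terminal nitrogen. In the ring partner, C7 carries the methoxy group and is bonded directly to the ketone carbon. C1, the other carbon of the double bond, carries one hydrogen and a ring methylene. So the two alkene carbons differ as drawn: one has an oxygen on it and a carbonyl next door, the other has neither.

The two ends of the azide can meet these two carbons in two ways, and we write both out. Path 1 is `C=C[N:3]=[N+:9]=[N-:5].CO[C:7]1=[CH:1]CCC1=O>>C=C[N:3]1[N:9]=[N:5][C@@H:1]2CCC(=O)[C@:7]12OC`, and its new bonds are N3-C7 and N5-C1. Path 2 is `C=C[N:3]=[N+:9]=[N-:5].CO[C:7]1=[CH:1]CCC1=O>>C=C[N:3]1[N:9]=[N:5][C@@:7]2(OC)C(=O)CC[C@@H:1]12`, and its new bonds are N3-C1 and N5-C7. Either way, the atoms N3, N9, N5, C1 and C7 close a new five-membered ring fused to the carbon ring, C1-C7 drops to a single bond and N3-N9 drops to a single bond. The two products differ in where the methoxy carbon lands: on path 1, C7 is joined to the vinyl-bearing nitrogen, and on path 2 it is joined to N5.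

That leaves us with open questions. Which orientation has the smaller barrier? At each saddle point, which of the two new bonds is the shorter, and how do the two paths compare?

We begin with the orientation that joins N3 to C7. Its two forming bonds stand at 2.33 Å for N3-C7 and 1.96 Å for N5-C1 at the transition state of path 1. To say how far these bonds have come we need a measure: the bond orders are of Wiberg's kind, in the IAO basis, at B3LYP-D3(BJ)/def2-SVP. On that measure, the two forming bonds have made 34% of their change in bond order on average at the transition state of path 1.

Now the orientation that joins N3 to C1. The optimised structure has 2.02 Å for N3-C1 and 2.32 Å for N5-C7 at the transition state of path 2. On the same measure, the two forming bonds have made 34% of their change in bond order on average.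

With both structures in front of us, we turn to the energies. Here the level is ωB97M-V/def2-TZVP//B3LYP-D3(BJ)/def2-SVP in the gas phase, energies are told in electronic energy and a barrier is measured from the separated molecules, save where something else is named. Setting the two paths side by side, from path 2 to path 1 the barrier in electronic energy above the separated molecules at ωB97M-V/def2-TZVP//B3LYP-D3(BJ)/def2-SVP in the gas phase goes down by 3.1 kcal/mol, from 21.9 kcal/mol to 18.8 kcal/mol. Path 1 is favoured over path 2, of the paths computed.

Now we look back at the two structures and ask in what they differ. How evenly do the two forming bonds share the change at each saddle point? The synchronicity at the transition state of path 2, 0.80, is larger than that at the transition state of path 1, 0.61. Within path 1, which of the forming bonds has come further? At the transition state of path 1, N3-C7 is less advanced than N5-C1. And how far from the reactants do the saddle points lie? The transition state is early in both paths.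

We still have the product side of the board to read, `C=CN1N=N[C@@H]2CCC(=O)[C@@]21OC` and `C=CN1N=N[C@@]2(OC)C(=O)CC[C@@H]12`. What reaction energy does each path come to? The reaction energy in electronic energy between the separate, relaxed molecules of the two sides at ωB97M-V/def2-TZVP//B3LYP-D3(BJ)/def2-SVP in the gas phase on path 2, -26.9 kcal/mol, and that on path 1, -26.9 kcal/mol, are about the same. There is a second pair of barriers to place beside the first: the barrier in electronic energy above the separated molecules at B3LYP-D3(BJ)/def2-SVP in the gas phase on path 1, 10.4 kcal/mol, is lower than that on path 2, 13.9 kcal/mol.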